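`COc1cccc(/[CH:2]=[CH:3]/[CH2:9][Se@:8](C)=[O:7])c1`

Five atoms form the ring in which the bonds change at the saddle point: C2, C3, C9, Se8 and O7. I write the step down and walk around that ring: `COc1cccc(/[CH:2]=[CH:3]/[CH2:9][Se@:8](C)=[O:7])c1>>COc1cccc([C@H:2]([CH:3]=[CH2:9])[O:7][Se:8]C)c1`.

Left side. C2 carries the benzene ring with its methoxy group and is double-bonded to C3. C3 is joined to the methylene carbon C9. C9 is bonded to Se8. Se8 carries a methyl group and the doubly bonded O7.

Right side. O7 is now bonded to C2. Se8 keeps its methyl group and stays bonded to O7. C3 and C9 end up as a vinyl group on C2.

I go through the changes one at a time. C2-O7 forms. C9-Se8 breaks. C3-C9 rises to a double bond. C2-C3 drops to a single bond. Se8-O7 drops to a single bond. As drawn, from left to right, this step is a [2,3]-sigmatropic rearrangement of an allylic sulfoxide or selenoxide (the Mislow-Evans type).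

Now I fix the structures. The saddle point and the minima on both sides were optimised at B3LYP-D3(BJ)/def2-SVP in the gas phase. I keep those structures and take single points at three other levels.

Three questions are open. How high is the barrier at each level? What does the reaction energy come to at each level? How far does each barrier stand from the one at the level of the geometry?

I need a convention before any energy: unless the sentence names something else, read every energy as electronic energy at B3LYP-D3(BJ)/def2-SVP in the gas phase and every barrier as measured from the reactant at its lowest located minimum. I start at the level of the geometry, and the calculation has an 8.9 kcal/mol barrier above the reactant at its lowest located minimum, in electronic energy at B3LYP-D3(BJ)/def2-SVP in the gas phase.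

Now the single points, one at a time. The first of them brings a 10.5 kcal/mol barrier above the reactant at its lowest located minimum, in electronic energy at B3LYP/6-31G(d)//B3LYP-D3(BJ)/def2-SVP in the gas phase. The next keeps that basis set and carries a dispersion term, and here I find a 9.3 kcal/mol barrier above the reactant at its lowest located minimum, in electronic energy at B3LYP-D3(BJ)/6-31G(d)//B3LYP-D3(BJ)/def2-SVP in the gas phase. The last level changes functional and basis set, and it brings a 15.1 kcal/mol barrier above the reactant at its lowest located minimum, in electronic energy at PBE0-D3(BJ)/def2-TZVP//B3LYP-D3(BJ)/def2-SVP in the gas phase.

I turn to the two ends of the path, product against reactant. At the level of the geometry, the calculation has a reaction energy of -14.2 kcal/mol between the reactant and the product, each at its lowest located minimum, in electronic energy at B3LYP-D3(BJ)/def2-SVP in the gas phase. I take the single points in the same sequence. The first brings a reaction energy of -13.2 kcal/mol between the reactant and the product, each at its lowest located minimum, in electronic energy at B3LYP/6-31G(d)//B3LYP-D3(BJ)/def2-SVP in the gas phase. The next brings a reaction energy of -12.9 kcal/mol between the reactant and the product, each at its lowest located minimum, in electronic energy at B3LYP-D3(BJ)/6-31G(d)//B3LYP-D3(BJ)/def2-SVP in the gas phase. The last brings a reaction energy of -5.9 kcal/mol between the reactant and the product, each at its lowest located minimum, in electronic energy at PBE0-D3(BJ)/def2-TZVP//B3LYP-D3(BJ)/def2-SVP in the gas phase.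

That leaves the third question. I set each barrier beside the one at the level of the geometry, in the same sequence. I begin with the level that has no dispersion term: from B3LYP-D3(BJ)/def2-SVP to B3LYP/6-31G(d)//B3LYP-D3(BJ)/def2-SVP the barrier, counted from the reactant at its lowest located minimum, rises by 1.6 kcal/mol; both barriers are in electronic energy in the gas phase. I go on to the level on the same basis set with the dispersion term: from B3LYP-D3(BJ)/def2-SVP to B3LYP-D3(BJ)/6-31G(d)//B3LYP-D3(BJ)/def2-SVP the barrier, counted from the reactant at its lowest located minimum, moves by 0.4 kcal/mol: the two values count as about the same; both barriers are in electronic energy in the gas phase. I close the list with the remaining level: from B3LYP-D3(BJ)/def2-SVP to PBE0-D3(BJ)/def2-TZVP//B3LYP-D3(BJ)/def2-SVP the barrier, counted from the reactant at its lowest located minimum, rises by 6.2 kcal/mol; both barriers are in electronic energy in the gas phase.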